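`[CH:4]#[N+:2][S-:6].C1C[CH:9]=[C:3](C2OCCO2)C1`

C4-C3 and S6-C9 are the two bonds that have to be made in `[CH:4]#[N+:2][S-:6].C1C[CH:9]=[C:3](C2OCCO2)C1>>C1C[C@H:9]2[S:6][N:2]=[CH:4][C@@:3]2(C2OCCO2)C1`, and no two bonded atoms come apart.

The step drawn here, read from left to right, is a 1,3-dipolar cycloaddition of a nitrile sulfide to an alkene.

What are the two molecules on the left? The nitrile sulfide `[CH:4]#[N+:2][S-:6]` is a chain of three heavy atoms: C4 carries one hydrogen and a triple bond to N2, N2 carries the formal positive charge, and S6, bonded to N2, carries the formal negative charge. The alkene `[CH:9]1=[C:3](C2OCCO2)CCC1` is a cyclopentene whose ring double bond joins C3 to C9.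

What sits at the two alkene carbons? C9 carries one hydrogen. C3 carries a dioxolane ring, attached through the ring carbon between its two oxygen atoms.

What stands on the right? The single product is the bicycle `[CH:4]1=[N:2][S:6][C@@H:9]2CCC[C@:3]12C1OCCO1`. C3-C9 drops to a single bond, and C4-N2, triple on the left, is a double bond here. A new ring runs from C3 through C4, N2, S6 and C9 back to C3, and it shares C3-C9 with the carbocycle of the alkene. Each ring of that fused pair has five members. N2 and S6 carry no formal charge in the product. C3 and C9 are stereocentres, each drawn with a defined configuration.

Each reaction energy is taken between the separate, relaxed molecules of the two sides; all energies are electronic energies in the gas phase; the geometries come from B3LYP-D3(BJ)/def2-SVP and stay the same at both levels. From M06-2X/def2-TZVP to ωB97M-V/def2-TZVP this step's reaction energy goes from -51.5 kcal/mol to -56.7 kcal/mol: a shift of -5.2 kcal/mol. Within the class, over 792 counted steps, the median shift is -6.0 kcal/mol, with eight of ten between -6.6 kcal/mol and -5.3 kcal/mol; this step, one of those counted, lies over that span. On a further step of the class, take 6.0 kcal/mol off its reaction energy at M06-2X/def2-TZVP to estimate the one at ωB97M-V/def2-TZVP, usually to within 0.7 kcal/mol, that span's farthest reach from its median; the margin tells how well the one level can stand in for the other in this class, not how accurate either is. Worked on this step, -51.5 kcal/mol less 6.0 kcal/mol makes -57.5 kcal/mol; at ωB97M-V/def2-TZVP the calculation gives -56.7 kcal/mol; the two values lie 0.8 kcal/mol apart, outside the margin.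

How often such an estimate holds was counted on some computed cases of the class; for further cases it may hold less often.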